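How high is the barrier of this step, and what exactly does that number stand for?

In the reactant `O=[N+]([O-])[C:9]1=[CH:1][C:2](=O)[CH2:6]1`, the nitro group sits on C9, which is joined by a double bond to C1 and by a single bond to the methylene carbon C6. C1 carries one hydrogen and is bonded to C2, the carbonyl carbon, and C2 closes the four-membered ring through its bond to C6.

The step as drawn is `O=[N+]([O-])[C:9]1=[CH:1][C:2](=O)[CH2:6]1>>O=[N+]([O-])[C:9]([CH:1]=[C:2]=O)=[CH2:6]`. Reading the two sides, C2-C6 breaks and the ring opens. C2-C1 rises to a double bond, C9-C6 rises to a double bond, and C1-C9 drops to a single bond. The nitro group stays on C9 and the oxygen stays on C2.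

The step drawn here, read from left to right, is an electrocyclic ring opening of a cyclobutenone to a vinylketene.

Two things are open. How high does the saddle point stand above the reactant, and how does that height change from one kind of energy to the next? From which zero is it counted?

To start the count, unless something else is named, barriers are counted from the reactant at its lowest located minimum and given in electronic energy, in the gas phase, at ωB97M-V/def2-TZVP//B3LYP-D3(BJ)/def2-SVP. The step faces a 25.9 kcal/mol barrier at ωB97M-V/def2-TZVP//B3LYP-D3(BJ)/def2-SVP in the gas phase, in electronic energy, above the reactant at its lowest located minimum.

What happens once the bare electronic energy gives way to the next kind? The first stop on that road brings a 24.3 kcal/mol barrier at ωB97M-V/def2-TZVP//B3LYP-D3(BJ)/def2-SVP in the gas phase, in electronic energy with zero-point energy, above the reactant at its lowest located minimum. Next stands a 24.3 kcal/mol barrier at ωB97M-V/def2-TZVP//B3LYP-D3(BJ)/def2-SVP in the gas phase, in enthalpy, above the reactant at its lowest located minimum. The free energy enters as a 24.4 kcal/mol barrier at ωB97M-V/def2-TZVP//B3LYP-D3(BJ)/def2-SVP in the gas phase, in free energy (harmonic, 1 atm), above the reactant at its lowest located minimum. The treatment of the low modes brings a 24.3 kcal/mol barrier at ωB97M-V/def2-TZVP//B3LYP-D3(BJ)/def2-SVP in the gas phase, in free energy (low modes after Grimme, 1 atm), above the reactant at its lowest located minimum. The same terms also stand as a shift. At B3LYP-D3(BJ)/def2-SVP in the gas phase, free energy (low modes after Grimme, 1 atm) in place of electronic energy lowers the barrier, counted from the reactant at its lowest located minimum, by 1.6 kcal/mol.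

What does the choice of standard state do? A standard state names the pressure or concentration to which the free energy of every species is referred. With the new reference, the harmonic treatment brings a 24.4 kcal/mol barrier at ωB97M-V/def2-TZVP//B3LYP-D3(BJ)/def2-SVP in the gas phase, in free energy (harmonic, 1 M), above the reactant at its lowest located minimum. The low-mode treatment stands at a 24.3 kcal/mol barrier at ωB97M-V/def2-TZVP//B3LYP-D3(BJ)/def2-SVP in the gas phase, in free energy (low modes after Grimme, 1 M), above the reactant at its lowest located minimum.

Where does the count begin? One molecule reacts here, with no second partner. Another starting point is open to the count, and it brings a 25.9 kcal/mol barrier at ωB97M-V/def2-TZVP//B3LYP-D3(BJ)/def2-SVP in the gas phase, in electronic energy, above the minimum at the reactant end of the path.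

Where does the step lead? The opening has a reaction energy of -6.8 kcal/mol at ωB97M-V/def2-TZVP//B3LYP-D3(BJ)/def2-SVP in the gas phase, in electronic energy, between the minima at the two ends of the path. The same step has a reaction energy of -10.2 kcal/mol at B3LYP-D3(BJ)/def2-SVP in the gas phase, in electronic energy, between the minima at the two ends of the path.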